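Start with what sits on the atoms that react, and read it off the drawing: `[OH+]=C([C:2](C(F)(F)F)=[CH2:9])[C:4](C(F)(F)F)=[CH2:8]>>OC1=[C:4](C(F)(F)F)[CH2:8][CH2:9][C+:2]1C(F)(F)F`. As drawn, from left to right, this step is a Nazarov cyclisation.

What do you find at C2? A trifluoromethyl group, and a double bond out to the methylene end C9. And at C4? The same again: a trifluoromethyl group, and a double bond out to the methylene end C8. Between C2 and C4 stands one unlabelled carbon, bonded to both of them, and that carbon carries the oxygen. So each methylene end has a trifluoromethyl group on its neighbouring carbon, while C8 and C9 themselves bear two hydrogens each.

What is the reactant, then? It is a cation with a single positive charge, drawn on the oxygen, and that oxygen carries a hydrogen and a double bond to the central carbon. The carbon chain runs C9, C2, central carbon, C4, C8: five carbons, open at both ends.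

Which bonds change? Follow the two methylene ends. C9 and C8 stand unbonded on the left of the arrow, and on the right they are joined: C9-C8 forms, the one new bond of the step. C9-C2 drops to a single bond. C4-C8 drops to a single bond. Nothing leaves the molecule, and the trifluoromethyl groups stay where they were, one on C2 and one on C4.

What does the product look like? The open chain has closed to a ring of five carbons. Go round it: the carbon with the oxygen, C4, C8, C9, C2, and back again. The oxygen is now a hydroxyl group with no formal charge. The positive charge is drawn on C2, which keeps its trifluoromethyl group and is bonded to the carbon with the hydroxyl group. The ring's one drawn double bond joins that same carbon to C4. C8 and C9 are now the two methylene units of the ring.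

Where on the path from this cation to this ring does the saddle point stand, and where does that place the step among its like?

Energies are electronic, at B3LYP-D3(BJ)/def2-SVP in the gas phase, counted from the minimum at the reactant end of the path; how far a bond has come means the share made of its change in Wiberg bond order between the path's two ends. This step's barrier is 19.5 kcal/mol and its reaction energy -3.0 kcal/mol. At the saddle point C9-C8 measures 2.07 Å (bond order 0.45). The forming bond has come 43% of its way at the saddle point; the 134 steps of its class computed alike show a median of 40%, eight of ten between 33% and 50%: this step lies inside that span. These steps split at their median reaction energy, -5.8 kcal/mol: the half with the lower reaction energies has its saddle points at a median of 36%, the other half at 46%: in this class the bonds have come less far at the saddle points of the steps with the lower reaction energies; this step is of the half with the higher reaction energies. Three classes computed alike, in the order of their median reaction energies, each with that median and with the median of how far the bonds have come at its saddle points: a Diels-Alder reaction, 3,898 steps: -35.0 kcal/mol, 35%; a [2+2] cycloaddition of two ketenes to a cyclobutane-1,3-dione, 68 steps: -27.8 kcal/mol, 39%; this step's class, 134 steps: -5.8 kcal/mol, 40%. In this step's class the bonds have come within 10 points of the class's median in eight of ten or more of the steps: so much to allow for on a next step of the class; less far the lower that next step's reaction energy.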